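`C/[CH:7]=[CH:3]/[CH2:1][SiH2:9]c1ncco1`

Notes to self, reading the drawing. C7 carries a methyl group and one hydrogen. C3, its neighbour, carries one hydrogen. C1 is a methylene carbon with C3 on one side and Si9 on the other. Si9 bears two hydrogens and an oxazole ring. The reaction as drawn: `C/[CH:7]=[CH:3]/[CH2:1][SiH2:9]c1ncco1>>C[C@H:7]([CH:3]=[CH2:1])[SiH2:9]c1ncco1`. As drawn, from left to right, this step is a 1,3-silyl shift of an allylsilane.

Now the reactant, `C/[CH:7]=[CH:3]/[CH2:1][SiH2:9]c1ncco1`, piece by piece along the skeleton. The carbon chain has four carbons: the methyl carbon, C7, C3 and C1. Its double bond lies between C7 and C3 and is drawn trans, with the methyl group and C1 on opposite sides. The heterocycle is five-membered, with one oxygen, one nitrogen and three carbons. It is attached to silicon through the carbon that stands between its nitrogen and its oxygen, and the other two ring carbons bear one hydrogen each.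

Four bonds change, all within the set C1, C3, C7 and Si9. Si9-C7 forms. Si9-C1 breaks. C1-C3 rises to a double bond. C3-C7 drops to a single bond. The two hydrogens on Si9, the methyl group and the oxazole ring stay out of the list of changes, and no hydrogen changes its atom.

The product is `[CH2:1]=[CH:3][C@@H:7](C)[SiH2:9]c1ncco1`, and what is new in it is a terminal vinyl group, with C1 as its methylene end, and a stereocentre at C7. C7 now bears Si9, C3, the methyl group and one hydrogen, and it is drawn as a single configuration.

Counted from the reactant at its lowest located minimum; in this class one molecule passes through the saddle point; all at B3LYP-D3(BJ)/def2-SVP in the gas phase, the geometries and harmonic frequencies too. Zero-point energy is what a molecule's vibrations keep at absolute zero; a barrier takes in its change from starting point to saddle point. A correction of -1.0 kcal/mol leads from 48.8 kcal/mol in electronic energy to 47.8 kcal/mol with zero-point energy. In the 145 reactions counted for this class the median correction is -1.1 kcal/mol, four in five from -1.3 kcal/mol to -0.9 kcal/mol. Taking 1.1 kcal/mol off the electronic barrier of each of these reactions gave the one with zero-point energy to within 0.2 kcal/mol in at least four cases in five: the margin to keep. For this reaction the median correction gives 47.7 kcal/mol, the computed barrier 47.8 kcal/mol: a gap of 0.1 kcal/mol, inside the margin.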